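`C/[CH:4]=[C:5](\O)[C:2](=[O:6])[O:9]N`

Notes to self on the shift of the aminooxy group. The ring in which the bonds change at the saddle point has four atoms: C4, C5, C2 and O9. The reactant is `C/[CH:4]=[C:5](\O)[C:2](=[O:6])[O:9]N`. In it O9 links the carbonyl carbon C2 to the amino group, C2 is joined to C5, and C5 is joined to C4 by a double bond. C5 also carries a hydroxyl group, and C4 carries a methyl group and one hydrogen.

The product is `C[C@@H:4]([O:9]N)[C:5](O)=[C:2]=[O:6]`. Reading one drawing against the other: C4-O9 forms and C2-O9 breaks, so the aminooxy group moves from the carbonyl carbon to the methyl-bearing carbon. C5-C4 drops to a single bond. C2-C5 rises to a double bond. What remains at C2 is a carbon holding two double bonds, one to C5 and one to O6. C4 ends up with four different neighbours and is drawn as a stereocentre.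

The saddle point and the minima on both sides of it were optimised at B3LYP-D3(BJ)/def2-SVP in the gas phase. The other levels are single points on those structures. Convention for what comes next: unless something else is named, an energy here is an electronic energy at B3LYP-D3(BJ)/def2-SVP in the gas phase, and a barrier is counted from the minimum at the reactant end of the path.

Questions I want answered for later use. How high is the climb to this four-atom ring? How much does that number move when the level changes, and which way? What does the dispersion term do by itself?

Shifts come ahead of the absolute values. Starting with the dispersion term, at B3LYP-D3(BJ)/def2-SVP, in electronic energy, the D3(BJ) dispersion term moves the barrier, counted from the minimum at the reactant end of the path, by 1.0 kcal/mol, which counts as about the same. Next level in line: going from B3LYP-D3(BJ)/def2-SVP to M06-2X/def2-TZVP//B3LYP-D3(BJ)/def2-SVP, in electronic energy in the gas phase, raises the barrier, counted from the minimum at the reactant end of the path, by 4.5 kcal/mol. Then the remaining one: going from B3LYP-D3(BJ)/def2-SVP to ωB97M-V/def2-TZVP//B3LYP-D3(BJ)/def2-SVP, in electronic energy in the gas phase, raises the barrier, counted from the minimum at the reactant end of the path, by 1.6 kcal/mol.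

Now the barriers themselves, levels in the same order. The geometry's own level puts the climb at a barrier of 65.9 kcal/mol in electronic energy above the minimum at the reactant end of the path at B3LYP-D3(BJ)/def2-SVP in the gas phase. With the dispersion term left out, the single points yield a barrier of 66.8 kcal/mol in electronic energy above the minimum at the reactant end of the path at B3LYP/def2-SVP//B3LYP-D3(BJ)/def2-SVP in the gas phase. After that comes a barrier of 70.4 kcal/mol in electronic energy above the minimum at the reactant end of the path at M06-2X/def2-TZVP//B3LYP-D3(BJ)/def2-SVP in the gas phase. The remaining entry is a barrier of 67.5 kcal/mol in electronic energy above the minimum at the reactant end of the path at ωB97M-V/def2-TZVP//B3LYP-D3(BJ)/def2-SVP in the gas phase.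

Where does the product end of the path lie relative to the reactant end? The optimised minima are separated by a 33.3 kcal/mol reaction energy in electronic energy between the minima at the two ends of the path at B3LYP-D3(BJ)/def2-SVP in the gas phase. Leaving out the dispersion term, the result is a 34.0 kcal/mol reaction energy in electronic energy between the minima at the two ends of the path at B3LYP/def2-SVP//B3LYP-D3(BJ)/def2-SVP in the gas phase. The third value in my notes is a 29.8 kcal/mol reaction energy in electronic energy between the minima at the two ends of the path at M06-2X/def2-TZVP//B3LYP-D3(BJ)/def2-SVP in the gas phase. The fourth is a 30.5 kcal/mol reaction energy in electronic energy between the minima at the two ends of the path at ωB97M-V/def2-TZVP//B3LYP-D3(BJ)/def2-SVP in the gas phase.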